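Reaction to study: `CC[n:9]1[n:6][c:5](-c2cccc(C(F)(F)F)c2)[o:3][c:2]1=O>>CC[N-:9][N+:6]#[C:5]c1cccc(C(F)(F)F)c1.O=[C:2]=[O:3]`. Reading off the drawing, N9 carries an ethyl group, C5 carries a phenyl ring with a trifluoromethyl group meta to the point where C5 attaches, and C2 carries an exocyclic carbonyl oxygen. N6 has no substituent, just its two ring neighbours, N9 and C5. O3 is the ring oxygen, the link between C5 and C2, and C2 closes the ring back onto N9. Note for later: the reactant is a neutral molecule built on one five-membered ring, with two adjacent nitrogens, two carbons and one oxygen in it. What happens: the ring comes apart in two places. C5-O3 breaks on one side of the ring oxygen and N9-C2 breaks on the other side of the carbonyl carbon, which cuts out a piece of three atoms, C2 with its two oxygens. That piece leaves as carbon dioxide: C2-O3 rises to a double bond, and C2 now bears two double-bonded oxygens. The fragment left behind is an open chain at the reacting atoms: C5 now bears a triple bond to N6, N6 carries a formal positive charge, and N9 carries a formal negative charge. A card (a summary in numbers, counted over reactions of one class) of this reaction's class rests on 47 reactions that we have computed ourselves; each is, as drawn, a loss of carbon dioxide from a 1,3,4-oxadiazol-2(3H)-one to a nitrile imine; without exception they start from a 3-methyl-1,3,4-oxadiazol-2-one with an aryl or hetaryl group at position 5, a 3-ethyl-1,3,4-oxadiazol-2-one with an aryl or hetaryl group at position 5, or a 5-methyl-1,3,4-oxadiazol-2-one with an aryl or hetaryl group on nitrogen 3. A barrier counts from the minimum at the reactant end of the path; all energies are electronic, at ωB97M-V/def2-TZVP//B3LYP-D3(BJ)/def2-SVP in the gas phase. The card's barriers have a median of 60.2 kcal/mol; eight of ten lie between 58.5 kcal/mol and 62.3 kcal/mol. Estimating each member by the median of all the others gives a mean absolute error of 1.3 kcal/mol, and 79% of the members come out within two kcal/mol. For this reaction the estimate, the median of the other members, is 60.1 kcal/mol. For this reaction the calculation gives a barrier of 61.6 kcal/mol. That lies inside the span of the card's middle eight tenths. At 1.5 kcal/mol too low, the estimate's miss is about as large as the card's mean error of 1.3 kcal/mol. At the saddle point, C5-O3 measures 2.28 Å to 2.48 Å in eight of ten of the card's reactions, 2.46 Å by the card's estimate and 2.47 Å in the calculation; N9-C2 measures 1.66 Å to 1.77 Å in eight of ten of the card's reactions, 1.68 Å by the card's estimate and 1.67 Å in the calculation.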